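Which groups sit on the reacting atoms of `C[C@@H:7]1[CH:6]=[C:5](c2ccccc2F)[CH2:9][N:8]=[N:2]1>>C/[CH:7]=[CH:6]/[C:5](c1ccccc1F)=[CH2:9].[N:8]#[N:2]`? C7 carries a methyl group and one hydrogen and is bonded to N2. C6 carries one hydrogen and is joined to C5 by a double bond. C5 carries the aryl group, a benzene ring with a fluorine on the carbon next to the point of attachment. C9 is a methylene group between C5 and N8. N8 and N2 carry no substituents and are joined by a double bond.

What ring do these atoms make? Going from C7 through C6, C5, C9, N8 and N2 and back to C7 closes a ring of six atoms. This ring holds one double bond between carbons and one between nitrogens. C7 is its one stereocentre.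

Which bonds must break for the products to appear? The products are `[CH2:9]=[C:5](/[CH:6]=[CH:7]/C)c1ccccc1F` and `[N:8]#[N:2]`. Neither of them holds a carbon-nitrogen bond, so C7-N2 breaks and C9-N8 breaks. Those are the two bonds that break, and no new bond forms between atoms that were apart as drawn.

What becomes of the remaining ring bonds? N8-N2 rises to a triple bond, and the nitrogen pair leaves as dinitrogen. C7-C6 rises to a double bond. C5-C9 rises to a double bond. C6-C5 drops to a single bond. The four carbons stay joined as an open chain, C7 to C6 to C5 to C9, with two double bonds: a diene.

Where do the substituents end up in this diene? The methyl group stays on C7, which keeps its one hydrogen and is a stereocentre no longer. The aryl group stays on C5, an inner carbon of the chain. C9 is a terminal methylene group. The methyl group and C5 are drawn trans across C7-C6. All six bond changes belong to this one step, in which one molecule gives two.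

How high is the barrier of this step?

Energies are electronic, at B3LYP-D3(BJ)/def2-SVP; the barrier is counted from the minimum at the reactant end of the path; each number in a solvent rests on single points at the gas-phase geometries and is set against the gas phase; 0.5 kcal/mol or less counts as about the same. The calculation finds a barrier of 9.2 kcal/mol in the gas phase.

The conductor-like model raises the barrier by 1.7 kcal/mol in acetonitrile and raises it by 1.0 kcal/mol in toluene. SMD raises the barrier by 2.3 kcal/mol in acetonitrile and raises it by 1.3 kcal/mol in toluene. Between the conductor-like model and SMD the barrier differs most for acetonitrile: by 0.6 kcal/mol, SMD's being the higher.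

Charges are IAO charges. The labelled atoms are the ring atoms C7, C6, C5, C9, N8 and N2 as drawn: C7-N2 breaks, C9-N8 breaks, C7-C6 rises to a double bond, C5-C9 rises to a double bond, N8-N2 rises to a triple bond and C6-C5 drops to a single bond. Signs aside, the labelled atoms bear about as much charge at the transition state as at the reactant end of the path: within 0.10 e. Take the 8,461 steps computed alike whose labelled atoms bear about as much charge, signs aside, at the transition state, within 0.10 e: in every 100 of them acetonitrile in the conductor-like model lowers the barrier in 54, leaves it about the same in 33 and raises it in 13; this step is among the 13 with the higher barrier; in SMD acetonitrile raises this step's barrier.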